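`Cl[C:9]1=[CH:8]C[CH:7]=[CH:4]1.c1coc([C:1](c2ccco2)=[S:6])c1`

The bonds to be made are C7-C1 and C8-S6, in the reaction `Cl[C:9]1=[CH:8]C[CH:7]=[CH:4]1.c1coc([C:1](c2ccco2)=[S:6])c1>>Cl[C:9]1=[CH:4][C@H:7]2C[C@@H:8]1[S:6][C:1]2(c1ccco1)c1ccco1`. C7 and C8 are the two ends of the carbon diene, linked to each other through one methylene carbon, and C1 carries two furan rings beside its double bond to S6. C7 takes up C1 and C8 takes up S6, so a new ring closes and the methylene carbon stands as a one-atom bridge. C1-S6 drops to a single bond. C7-C4 and C9-C8 each drop to a single bond, while C4-C9 rises to a double bond, and the chlorine stays on C9. As drawn, from left to right, this step is a hetero-Diels-Alder reaction of a diene with a thiocarbonyl compound.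

How high is the climb to the saddle point? Does that height stay one number when zero-point energy, enthalpy and free energy take over from the bare electronic energy? How far do the treatment of low modes and the standard state move it? Here the level is ωB97M-V/def2-TZVP//B3LYP-D3(BJ)/def2-SVP in the gas phase, energies are told in electronic energy and a barrier is measured from the separated molecules, save where something else is named. On that footing the saddle point has a barrier of 7.8 kcal/mol at ωB97M-V/def2-TZVP//B3LYP-D3(BJ)/def2-SVP in the gas phase, in electronic energy, above the separated molecules.

With zero-point energy the calculation arrives at a barrier of 8.8 kcal/mol at ωB97M-V/def2-TZVP//B3LYP-D3(BJ)/def2-SVP in the gas phase, in electronic energy with zero-point energy, above the separated molecules. The barrier, counted from the separated molecules, moves by 1.0 kcal/mol when electronic energy with zero-point energy takes the place of electronic energy at B3LYP-D3(BJ)/def2-SVP in the gas phase: the two values count as about the same. The enthalpy of activation is the enthalpy of the saddle point minus the enthalpy of the separated molecules. For this step the enthalpy entry is a barrier of 8.4 kcal/mol at ωB97M-V/def2-TZVP//B3LYP-D3(BJ)/def2-SVP in the gas phase, in enthalpy, above the separated molecules. The barrier, counted from the separated molecules, moves by 0.6 kcal/mol when enthalpy takes the place of electronic energy at B3LYP-D3(BJ)/def2-SVP in the gas phase: the two values count as about the same.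

The next rung is free energy, which brings a barrier of 22.6 kcal/mol at ωB97M-V/def2-TZVP//B3LYP-D3(BJ)/def2-SVP in the gas phase, in free energy (harmonic, 1 atm), above the separated molecules. The barrier, counted from the separated molecules, rises by 14.8 kcal/mol when free energy (harmonic, 1 atm) takes the place of electronic energy at B3LYP-D3(BJ)/def2-SVP in the gas phase. The low modes are the next choice, and treated after Grimme they give a barrier of 23.3 kcal/mol at ωB97M-V/def2-TZVP//B3LYP-D3(BJ)/def2-SVP in the gas phase, in free energy (low modes after Grimme, 1 atm), above the separated molecules. The standard state comes at the end of the ladder. The harmonic treatment then gives a barrier of 20.8 kcal/mol at ωB97M-V/def2-TZVP//B3LYP-D3(BJ)/def2-SVP in the gas phase, in free energy (harmonic, 1 M), above the separated molecules. With the Grimme treatment the entry is a barrier of 21.4 kcal/mol at ωB97M-V/def2-TZVP//B3LYP-D3(BJ)/def2-SVP in the gas phase, in free energy (low modes after Grimme, 1 M), above the separated molecules.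

Where does the step lead? The step has a reaction energy of -17.7 kcal/mol at ωB97M-V/def2-TZVP//B3LYP-D3(BJ)/def2-SVP in the gas phase, in electronic energy, between the minima at the two ends of the path. The geometry level gives a reaction energy of -7.2 kcal/mol at B3LYP-D3(BJ)/def2-SVP in the gas phase, in electronic energy, between the minima at the two ends of the path.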